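`CC[C:1](C(=O)OC)=[N+:7]=[N-:4].N#C[C:3](C#N)=[CH2:2]>>CC[C@@:1]1(C(=O)OC)[N:7]=[N:4][C:3](C#N)(C#N)[CH2:2]1`
`C=C[C:1](C(=O)OC)=[N+:7]=[N-:4].N#C[C:3](C#N)=[CH2:2]>>C=C[C@@:1]1(C(=O)OC)[N:7]=[N:4][C:3](C#N)(C#N)[CH2:2]1`

The two reactions drawn here belong to one class: read from left to right, each is a 1,3-dipolar cycloaddition of a diazo compound to an alkene.

The ethyl member and the vinyl member share one alkene and one set of bond changes. The alkene carries two cyano groups on C3, and its other carbon, C2, is a methylene end. The diazo compound in each member has its carbon, C1, joined to a methyl ester group and to the nitrogen chain N7 and N4. As drawn, N7 bears the positive formal charge and N4 the negative one.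

Two bonds form in both members: C1-C2 and N4-C3. No atom parts from its neighbour. C1-N7 drops to a single bond, and C2-C3 drops to a single bond.

The one group that is changed stands on C1, an atom that takes on a new bond. In the ethyl member this substituent is an ethyl group, and in the vinyl member it is a vinyl group, whose own carbon-carbon double bond is drawn unchanged in the product.

Each product is a neutral five-membered ring of C1, C2, C3, N4 and N7, with the two nitrogen atoms adjacent and joined by a double bond. In that ring, C3 keeps both cyano groups and C2 is a methylene group. C1 is a stereocentre bearing the ester group and the ethyl or vinyl group.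

The two barriers have the same kind of zero: the separated molecules; at 1.0 kcal/mol or less a gap counts as too close to call; all barriers here are electronic energies in the gas phase; one set of geometries, from B3LYP-D3(BJ)/def2-SVP, serves both levels. The ethyl member's barrier stands at 8.6 kcal/mol and the vinyl member's at 13.8 kcal/mol at M06-2X/def2-TZVP; between the two lies a gap of 5.2 kcal/mol, the ethyl member being the lower. For the ethyl member the barrier at ωB97M-V/def2-TZVP is 7.0 kcal/mol, for the vinyl member it is 11.7 kcal/mol: the two lie 4.7 kcal/mol apart, and the ethyl member has the lower barrier. With the change of level the ethyl member's barrier moves by -1.6 kcal/mol and the vinyl member's by -2.1 kcal/mol; taken as the vinyl member's barrier less the ethyl member's, the gap is +5.2 kcal/mol at M06-2X/def2-TZVP and +4.7 kcal/mol at ωB97M-V/def2-TZVP, a move of 0.5 kcal/mol. Over 133 counted pairs, made of 152 reactions of this class, the same change of level moves a barrier by 1.2 kcal/mol in the median and a pair's gap by 0.3 kcal/mol, sizes without sign; eight of ten gaps move by 0.6 kcal/mol or less; of the 110 pairs whose gap is called at M06-2X/def2-TZVP, the order at ωB97M-V/def2-TZVP is the same in 109, the reverse in none and too close to call in 1; this pair is among those counted. With a further pair of the class in view, the gap at M06-2X/def2-TZVP stands for the gap at ωB97M-V/def2-TZVP, give or take 0.6 kcal/mol in eight cases of ten; a single barrier is another matter: its median move, 1.2 kcal/mol, is at least twice the gap's, 0.3 kcal/mol; none of these numbers says how accurate either level is. Here the gap moves by 0.5 kcal/mol, which is within the allowance of 0.6 kcal/mol; the pair's order holds: the ethyl member has the lower barrier at M06-2X/def2-TZVP and at ωB97M-V/def2-TZVP.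

How often such an estimate holds was counted on some computed cases of the class; for further cases it may hold less often.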